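`C[C:1]#[N+:5][CH2-:9].COC(=O)C[C:3](C)=[CH2:7]`

The bonds to be made, C1-C7 and C9-C3, are read from the reaction as drawn: `C[C:1]#[N+:5][CH2-:9].COC(=O)C[C:3](C)=[CH2:7]>>COC(=O)C[C@@:3]1(C)[CH2:9][N:5]=[C:1](C)[CH2:7]1`. As drawn, from left to right, this step is a 1,3-dipolar cycloaddition of a nitrile ylide to an alkene. The nitrile ylide carries a methyl group on C1, and C1 is joined to N5 by a triple bond as drawn. N5 bears the positive formal charge and is bonded to C9, a methylene end with the negative formal charge. The alkene has its double bond between C3 and C7. C7 is a terminal methylene carbon, whereas C3 bears a methyl group and a methylene group attached to the methyl ester group. C1-C7 forms between the methyl-bearing carbon of the ylide and the terminal carbon of the alkene. C9-C3 forms between the methylene end of the ylide and the substituted carbon of the alkene. No bond breaks outright: C7-C3 drops to a single bond, and the link between C1 and N5 is drawn double in the product. That product is a neutral five-membered ring with one nitrogen atom, and C3 is drawn there as a stereocentre with four carbon neighbours. One level serves throughout, B3LYP-D3(BJ)/def2-SVP, and the energies are electronic; every barrier is taken from the separated molecules; the geometries are those optimised in the gas phase, and a solvent model enters by single-point energies on them. In the gas phase this step's barrier is 5.1 kcal/mol; in a conductor-like polarizable continuum model of toluene it is 5.8 kcal/mol: a change of +0.7 kcal/mol. Across the 166 steps counted in this class, eight of ten shifts lie from +0.5 kcal/mol to +1.5 kcal/mol, around a median of +1.0 kcal/mol; this step is one of the counted; it lies within that span. Turning to a further step of this class, the barrier in the gas phase plus 1.0 kcal/mol serves as the estimate of the one in the conductor-like model of toluene; that estimate has a margin of 0.5 kcal/mol, the span's greatest distance from the median; the margin speaks of the shift alone and leaves open whether the continuum model is right. Worked through for this step, 5.1 kcal/mol plus 1.0 kcal/mol equals 6.1 kcal/mol; the calculation in the conductor-like model of toluene gives 5.8 kcal/mol, and that leaves 0.3 kcal/mol, inside the margin; without the 1.0 kcal/mol of the rule the gap is 0.7 kcal/mol.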